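Which bonds have to be made and broken in `CC(C)[C:4](C)=[C:6]=O.COC[CH:8]=[O:3]>>COC[C@@H:8]1[C@:4](C)(C(C)C)[C:6](=O)[O:3]1`?

As drawn, from left to right, this step is a [2+2] cycloaddition of a ketene with a carbonyl compound to a beta-lactone.

Two bonds form: C4-C8 and C6-O3. Each of them joins an atom of one molecule to an atom of the other. The two remaining changes are changes of order within a molecule: C4-C6 drops to a single bond, and C8-O3 drops to a single bond.

What does the first molecule bring to these bonds? The ketene `C[C:4](=[C:6]=O)C(C)C` has a chain of three atoms linked by two double bonds: C4, C6 and the oxygen on C6. C6 carries nothing else. C4 bears a methyl group and an isopropyl group, and it has no hydrogen.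

What does the second molecule bring? The aldehyde `COC[CH:8]=[O:3]` is methoxyacetaldehyde. Its carbonyl carbon, C8, has a double bond to O3 and bears one hydrogen and a methoxymethyl group. In that group, a methylene carbon links C8 to an ether oxygen, and the ether oxygen carries a methyl group.

Which atoms pair up? The ketene offers C4 and C6, the aldehyde offers C8 and O3. C4 pairs with the carbon, C8, and C6 pairs with the oxygen, O3. C4 and C6 stay bonded to each other, and so do C8 and O3.

What is new in the product `COC[C@H:8]1[O:3][C:6](=O)[C@@:4]1(C)C(C)C`? It has a four-membered ring of C4, C6, O3 and C8: three carbons and one oxygen. C6 now bears O3 and keeps its double bond to the second oxygen. C4 now bears four carbons: the methyl carbon, the isopropyl carbon, C6 and C8. C8 now bears O3, C4, its hydrogen and the methoxymethyl group. As drawn, C4 and C8 are both stereocentres.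

Both barriers count from the separated molecules, at B3LYP-D3(BJ)/def2-SVP, with geometries and harmonic frequencies of that level, as ideal gases at 298.15 K and 1 atm each; in this class two molecules meet at the saddle point. From electronic to Gibbs free energy a barrier adds three changes: zero-point energy, thermal enthalpy, and entropy times minus the temperature. A correction of +14.7 kcal/mol leads from 22.2 kcal/mol in electronic energy to 36.9 kcal/mol in free energy. The entropy term alone comes to +13.9 kcal/mol: at the saddle point two molecules move as one unit, and free motion has turned into vibration. 380 reactions of the class are counted: their median correction is +14.2 kcal/mol, and four of five run from +13.6 kcal/mol to +15.1 kcal/mol; here it lies inside that range. Adding 14.2 kcal/mol to the electronic barrier of each of these reactions gave the one in free energy to within 0.9 kcal/mol in at least four cases in five: the margin to keep. For this reaction the sum is 36.4 kcal/mol, the computed barrier 36.9 kcal/mol: a gap of 0.5 kcal/mol, inside the margin.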